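Read the structures as drawn: `[C@]12([C@H](CC[C@H]([OH:2])C1=CC(=O)C(=C(C)C)C2)C)C.O=[C:6]([n+:4]1ccc(cc1)N(C)C)C.[O-:8]C(=O)C(C)C>>C1[C@@H]([C@]2(CC(=C(C)C)C(C=C2[C@@H]([O:2][C:6](C)=O)C1)=O)C)C.CC(C)C([OH:8])=O.N(c1cc[n:4]cc1)(C)C`.

In the substrate, O2 is a hydroxyl oxygen bearing H2. Its ring carbon carries one hydrogen and stands between a ring methylene and an alkene carbon. In the acetyl dimethylaminopyridinium, C6 is a carbonyl carbon with a methyl group, bonded to N4, the ring nitrogen with the formal positive charge. The dimethylamino group stands on the ring carbon para to N4. In the isobutyrate, O8 carries the formal negative charge of the carboxylate group, and an isopropyl group sits on the carboxylate carbon.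

Which bonds have to change? O2-C6 forms, and H2-O8 forms. C6-N4 breaks, and O2-H2 breaks. The drawing shows an acyl transfer from an acyl pyridinium ion to an alcohol, with a carboxylate taking the proton.

How long are these bonds at the saddle point, and what are they on either side of it? In the reactant, the computed structure shows O2-H2 measuring 1.01 Å at the reactant end and C6-N4 at 1.47 Å in the path's first minimum. The transition state shows 1.96 Å for O2-C6 and 1.12 Å for H2-O8 and 1.53 Å for C6-N4 and 1.31 Å for O2-H2. On the product side stand O2-C6 at 1.35 Å at the product end and H2-O8 at 0.98 Å at the product end of the path.

What do the bond orders say about the same structure? Here the bond orders are Wiberg's, by GFN2-xTB. At C6 the calculation returns a bond order of 0.33 for O2-C6 at the saddle and a bond order of 0.83 for C6-N4. Around H2, the structure shows a bond order of 0.28 for O2-H2 and a bond order of 0.54 for H2-O8.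

How high does the barrier lie, and where does the step end? The zero is the path's first minimum, with gas-phase electronic energy; at the start of the path the molecules form a single complex. Both geometries and energies were computed with a neural network potential, OrbMol v2. The potential mimics ωB97M-V/def2-TZVPD. A small network taught on like steps at the potential's target DFT level adjusted the electronic energies and left the geometries unchanged. This step has a barrier that comes to 9.9 kcal/mol. For the whole step, the computed result is a -9.5 kcal/mol reaction energy between the two end minima, with the products still together as one complex. A single conformer and arrangement of the partners was followed, and a lower one may exist. Zero-point energy is missing from the electronic energies, and a hydrogen moves in this step. At the end of this path the pyridine has left the carbon; a shallow tetrahedral adduct on the way is not ruled out at the reference level.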